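Student: How far does the barrier of this step differ from one level of theory to the next?

Tutor: Start with the drawing: `c1cc([C:6](COC/[CH:5]=[CH:8]/[CH:7]=[CH2:3])=[CH2:1])ccn1>>c1cc([C@:6]23COC[C@@H:5]2[CH:8]=[CH:7][CH2:3][CH2:1]3)ccn1`. C6 carries the pyridine ring, joined through the ring carbon opposite the nitrogen, and C6 is also the inner carbon of an alkene whose outer end is the methylene C1. C5 is one end of a diene that runs through C8 and C7 to the methylene C3. A chain of three atoms links C5 and C6: a methylene, the ether oxygen and a second methylene. As drawn, from left to right, this step is an intramolecular Diels-Alder reaction.

Two bonds form, C3-C1 and C5-C6. C7-C8 rises to a double bond, while C3-C7, C8-C5 and C1-C6 each drop to a single bond. The product as drawn has an all-carbon six-membered ring fused to a five-membered ring that holds the oxygen, and the pyridine ring stays on C6.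

The saddle point and the minima on both sides were optimised at B3LYP-D3(BJ)/def2-SVP, and at that saddle point the ring fusion is trans. Every other level is a single point on those structures. Two questions are open. How high is the barrier at each level? And how far does each level lie from the one that supplied the structures?

For the energies, barriers are counted from the reactant at its lowest located minimum; unless something else is named they are given in electronic energy, in the gas phase, at B3LYP-D3(BJ)/def2-SVP. Our starting entry is a 19.4 kcal/mol barrier in electronic energy above the reactant at its lowest located minimum at B3LYP-D3(BJ)/def2-SVP in the gas phase. The first single point gives a 17.1 kcal/mol barrier in electronic energy above the reactant at its lowest located minimum at PBE0-D3(BJ)/def2-SVP//B3LYP-D3(BJ)/def2-SVP in the gas phase. Its partner on the other basis set gives a 19.2 kcal/mol barrier in electronic energy above the reactant at its lowest located minimum at PBE0-D3(BJ)/def2-TZVP//B3LYP-D3(BJ)/def2-SVP in the gas phase. A new pair of levels opens with a 23.3 kcal/mol barrier in electronic energy above the reactant at its lowest located minimum at ωB97X-D/def2-SVP//B3LYP-D3(BJ)/def2-SVP in the gas phase. The second member of that pair gives a 25.3 kcal/mol barrier in electronic energy above the reactant at its lowest located minimum at ωB97X-D/6-311+G(d,p)//B3LYP-D3(BJ)/def2-SVP in the gas phase. The list closes with a 24.2 kcal/mol barrier in electronic energy above the reactant at its lowest located minimum at M06-2X/def2-TZVP//B3LYP-D3(BJ)/def2-SVP in the gas phase.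

Now set the product against the reactant, in the same order of levels. The calculation starts from a reaction energy of -25.4 kcal/mol in electronic energy between the separate, relaxed molecules of the two sides at B3LYP-D3(BJ)/def2-SVP in the gas phase. Then comes a reaction energy of -36.6 kcal/mol in electronic energy between the separate, relaxed molecules of the two sides at PBE0-D3(BJ)/def2-SVP//B3LYP-D3(BJ)/def2-SVP in the gas phase. Its partner entry is a reaction energy of -32.0 kcal/mol in electronic energy between the separate, relaxed molecules of the two sides at PBE0-D3(BJ)/def2-TZVP//B3LYP-D3(BJ)/def2-SVP in the gas phase. The following pair opens with a reaction energy of -34.6 kcal/mol in electronic energy between the separate, relaxed molecules of the two sides at ωB97X-D/def2-SVP//B3LYP-D3(BJ)/def2-SVP in the gas phase. Its second member gives a reaction energy of -30.3 kcal/mol in electronic energy between the separate, relaxed molecules of the two sides at ωB97X-D/6-311+G(d,p)//B3LYP-D3(BJ)/def2-SVP in the gas phase. The last entry is a reaction energy of -26.3 kcal/mol in electronic energy between the separate, relaxed molecules of the two sides at M06-2X/def2-TZVP//B3LYP-D3(BJ)/def2-SVP in the gas phase.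

Return now to the barrier and take each level against the one that supplied the structures. For the first entry, going from B3LYP-D3(BJ)/def2-SVP to PBE0-D3(BJ)/def2-SVP//B3LYP-D3(BJ)/def2-SVP, in electronic energy in the gas phase, lowers the barrier, counted from the reactant at its lowest located minimum, by 2.3 kcal/mol. For its partner, going from B3LYP-D3(BJ)/def2-SVP to PBE0-D3(BJ)/def2-TZVP//B3LYP-D3(BJ)/def2-SVP, in electronic energy in the gas phase, moves the barrier, counted from the reactant at its lowest located minimum, by 0.2 kcal/mol, which counts as about the same. In the following pair, going from B3LYP-D3(BJ)/def2-SVP to ωB97X-D/def2-SVP//B3LYP-D3(BJ)/def2-SVP, in electronic energy in the gas phase, raises the barrier, counted from the reactant at its lowest located minimum, by 4.0 kcal/mol. For the second member of that pair, going from B3LYP-D3(BJ)/def2-SVP to ωB97X-D/6-311+G(d,p)//B3LYP-D3(BJ)/def2-SVP, in electronic energy in the gas phase, raises the barrier, counted from the reactant at its lowest located minimum, by 5.9 kcal/mol. And for the last entry, going from B3LYP-D3(BJ)/def2-SVP to M06-2X/def2-TZVP//B3LYP-D3(BJ)/def2-SVP, in electronic energy in the gas phase, raises the barrier, counted from the reactant at its lowest located minimum, by 4.8 kcal/mol.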